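`C[c:1]1[n:2][n:9][cH:11][n:7][n:8]1.CC(C)(C)[C:6]#[CH:4]`

In the six-membered ring, C1 carries a methyl group and lies between N2 and N8, while C11 carries hydrogen and lies between N9 and N7. In the alkyne, C6 carries a tert-butyl group and C4 carries hydrogen. The step is written `C[c:1]1[n:2][n:9][cH:11][n:7][n:8]1.CC(C)(C)[C:6]#[CH:4]>>CC(C)(C)[C:6]1=[CH:4][C@@H:11]2[N:9]=[N:2][C@@:1]1(C)[N:8]=[N:7]2`. As drawn, from left to right, this step is a Diels-Alder reaction of an azine with an alkyne. C1-C6 and C11-C4 are the two new bonds. C6-C4 goes from a triple bond to a double bond, and N8-N7 and N2-N9 each rise to a double bond. C1 and C11 become the bridgeheads of the bicyclic product.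

The forecaster reasoned that a ring this electron-poor should react best with an electron-rich partner. The tert-butyl group on C6 should help a little as a weak donor, but the terminal alkyne should remain a poor partner. The methyl group on C1 should work mildly against the reaction, and the tert-butyl group beside it should add a cost at the transition state. The forecaster reasoned that trading two pi bonds for two sigma bonds should release much energy. It expected the ring to give up relatively little stabilisation, and it expected the new cage to cost something. The balance should lie downhill.

The height of the saddle point comes next. The setting, unless another is named: electronic energy, ωB97M-V/def2-TZVP//B3LYP-D3(BJ)/def2-SVP, the gas phase, with a barrier measured from the separated molecules. The calculation arrives at a barrier that comes to 24.1 kcal/mol above the separated molecules, in electronic energy at ωB97M-V/def2-TZVP//B3LYP-D3(BJ)/def2-SVP in the gas phase. The blind forecast of 23.0 kcal/mol for the barrier in electronic energy above the separated molecules at ωB97M-V/def2-TZVP//B3LYP-D3(BJ)/def2-SVP in the gas phase lies 1.1 kcal/mol under the calculated value and counts as a hit.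

The two partners also meet in a complex, a minimum at the reactant end of the path. A second count starts there and yields a barrier that comes to 30.1 kcal/mol above the complex of the two partners, in electronic energy at ωB97M-V/def2-TZVP//B3LYP-D3(BJ)/def2-SVP in the gas phase. Counted from the complex of the two partners the barrier in electronic energy at B3LYP-D3(BJ)/def2-SVP in the gas phase is 8.7 kcal/mol higher than counted from the separated molecules. Keep basis-set superposition in mind: with a double-zeta basis, partners that sit close use each other's basis functions, so the complex and the saddle point both come out a few kcal/mol too low relative to the separated molecules.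

Now the electronic structure method changes while the geometries stay as they are. With the saddle point and the minima on both sides kept as optimised at B3LYP-D3(BJ)/def2-SVP, the barrier in electronic energy above the separated molecules in the gas phase comes to 18.9 kcal/mol at B3LYP-D3(BJ)/def2-SVP, 17.2 kcal/mol at B3LYP-D3(BJ)/6-31G(d), 23.0 kcal/mol at ωB97X-D/6-311+G(d,p), 22.4 kcal/mol at ωB97X-D/def2-SVP and 24.1 kcal/mol at ωB97M-V/def2-TZVP. Three shifts go with these values. With B3LYP-D3(BJ)/def2-SVP as the reference, B3LYP-D3(BJ)/6-31G(d)//B3LYP-D3(BJ)/def2-SVP gives a barrier, counted from the separated molecules, that is 1.7 kcal/mol lower, in electronic energy in the gas phase. With B3LYP-D3(BJ)/def2-SVP as the reference, ωB97X-D/def2-SVP//B3LYP-D3(BJ)/def2-SVP gives a barrier, counted from the separated molecules, that is 3.5 kcal/mol higher, in electronic energy in the gas phase. With B3LYP-D3(BJ)/def2-SVP as the reference, ωB97X-D/6-311+G(d,p)//B3LYP-D3(BJ)/def2-SVP gives a barrier, counted from the separated molecules, that is 4.1 kcal/mol higher, in electronic energy in the gas phase.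

Two solvents remain. For acetonitrile, going from the gas phase to a conductor-like polarizable continuum model of acetonitrile at B3LYP-D3(BJ)/def2-SVP, in electronic energy, moves the barrier, counted from the separated molecules, by 0.3 kcal/mol: the two values count as about the same, and going from the gas phase to the SMD (solvation model based on density) continuum model of acetonitrile at B3LYP-D3(BJ)/def2-SVP, in electronic energy, raises the barrier, counted from the separated molecules, by 1.5 kcal/mol. For toluene, going from the gas phase to a conductor-like polarizable continuum model of toluene at B3LYP-D3(BJ)/def2-SVP, in electronic energy, moves the barrier, counted from the separated molecules, by 0.0 kcal/mol: the two values count as about the same, and going from the gas phase to the SMD (solvation model based on density) continuum model of toluene at B3LYP-D3(BJ)/def2-SVP, in electronic energy, raises the barrier, counted from the separated molecules, by 2.7 kcal/mol.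

The step ends with a -27.3 kcal/mol reaction energy between the minima at the two ends of the path, in electronic energy at B3LYP-D3(BJ)/def2-SVP in the gas phase. The path also carries a -29.3 kcal/mol reaction energy between the minima at the two ends of the path, in electronic energy at ωB97M-V/def2-TZVP//B3LYP-D3(BJ)/def2-SVP in the gas phase. The two sides show a -35.4 kcal/mol reaction energy between the separate, relaxed molecules of the two sides, in electronic energy at ωB97M-V/def2-TZVP//B3LYP-D3(BJ)/def2-SVP in the gas phase. The blind forecast of -30.0 kcal/mol for the reaction energy in electronic energy between the separate, relaxed molecules of the two sides at ωB97M-V/def2-TZVP//B3LYP-D3(BJ)/def2-SVP in the gas phase lies 5.4 kcal/mol over the calculated value.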